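Across `CO[B:6](OC)[CH2:2][C:1]#[CH:9].COC(=O)[CH:7]=[O:8]>>COC(=O)[C@@H:7]([CH:9]=[C:1]=[CH2:2])[O:8][B:6](OC)OC`, two bonds have to be made, C9-C7 and B6-O8, and one has to be broken, C2-B6. The step drawn here, read from left to right, is a propargylboration of an aldehyde, in which the far end of the triple bond takes the carbonyl carbon over a ring of six. The boron partner, `CO[B:6](OC)[CH2:2][C:1]#[CH:9]`, is a boronic ester: B6 bears two methoxy groups and is bound to the methylene carbon C2. C2 is attached to C1 of a terminal alkyne, whose end carbon C9 bears one hydrogen. The other partner, `COC(=O)[CH:7]=[O:8]`, is methyl glyoxylate, an aldehyde whose carbonyl carbon C7 bears a hydrogen and a methyl ester group, with O8 as its carbonyl oxygen. Neither partner carries a formal charge, and neither does the one product, `COC(=O)[C@@H:7]([CH:9]=[C:1]=[CH2:2])[O:8][B:6](OC)OC`, which is an allene and a borate ester in one molecule. The new bond C9-C7 joins the end carbon of the former alkyne to the former carbonyl carbon. O8-C7 drops to a single bond. The new bond B6-O8 gives boron three oxygen neighbours, and boron has lost its only carbon neighbour with C2-B6. C1-C2 rises to a double bond, and C9-C1, drawn triple on the left, is drawn double on the right, with C1 as the central carbon of the allene and C2 as its methylene end. C7 is drawn as a stereocentre, with one configuration, bearing its hydrogen, the ester group, O8 and C9. The class is one in which two molecules become one; the two reaction energies told here are taken between the separate, relaxed molecules of the two sides, as the product side's energy less the reactant side's; energies, geometries and harmonic frequencies alike come from B3LYP-D3(BJ)/def2-SVP, gas phase; 298.15 K, every species an ideal gas at 1 atm. The electronic reaction energy of this step, -54.0 kcal/mol, becomes -39.5 kcal/mol in free energy: the correction amounts to +14.5 kcal/mol. +11.8 kcal/mol is the entropy term by itself: two freely moving molecules have become one, which trades translation and rotation for vibration; the remaining +2.7 kcal/mol of the correction comes from zero-point energy and thermal enthalpy. For the 22,021 computed steps of whatever class in which two molecules become one, the largest with 28 non-hydrogen atoms, +18.1 kcal/mol is the median correction, and from +16.1 kcal/mol to +19.7 kcal/mol lie four in five; for a step whose class is not counted, that gives: electronic reaction energy plus 18.1 kcal/mol, margin 2.0 kcal/mol. That margin comes from the classes counted, most of them cycloadditions, and does not hold for every class: many steps that join two molecules add only about 15 kcal/mol. +15.9 kcal/mol is the median correction of 34 counted steps of this one class; four in five of them lie from +14.8 kcal/mol to +16.7 kcal/mol; the step told here stands under that range. The finer rule puts the reaction energy in free energy of a further step of the class at its electronic reaction energy plus 15.9 kcal/mol, margin 1.1 kcal/mol, as far as that range reaches from the median; a margin here is on the correction alone, not on the reaction energy's own accuracy. The coarser rule, worked on this step, gives -35.9 kcal/mol where the calculation has -39.5 kcal/mol: 3.6 kcal/mol apart, outside the coarser rule's margin of 2.0 kcal/mol. The class's rule, worked likewise: -54.0 kcal/mol plus 15.9 kcal/mol gives -38.1 kcal/mol, 1.4 kcal/mol from the computed -39.5 kcal/mol, outside the class's margin of 1.1 kcal/mol; the nearer estimate is the class's.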